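Which bonds change in each of the two reactions below, and what does the calculation give for each of them? The first reaction is `C[C-:12](O)/[NH+:8]=[CH:1]/N.[CH4:6]>>C[CH:12](O)[NH:8][CH:1](N)[CH3:6]`, and the second reaction is `C=[C:13]=[CH2:5].[N-:4]=[N+:3]=[NH:7]>>C=[C:13]1[NH:7][N:3]=[N:4][CH2:5]1`.

Two molecules go into the first reaction. One is the open chain `C[C-:12](O)/[NH+:8]=[CH:1]/N`. Its backbone runs from a methyl group through C12 and N8 to C1. C12 carries that methyl group and a hydroxyl group, and it bears a formal negative charge. N8 bears one hydrogen and a formal positive charge, and a double bond joins it to C1. C1 carries one hydrogen and an amino group. The two formal charges stand on neighbouring atoms and cancel, so the chain is neutral overall. The other molecule is methane, `[CH4:6]`, with its carbon labelled C6 and one of its four hydrogens named H6.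

The product is `C[CH:12](O)[NH:8][CH:1](N)[CH3:6]`, a single open chain. Getting there takes a set of bond changes. C6-H6 breaks, which cuts the methane into a hydrogen and a methyl group. C12-H6 forms, which places H6 on the carbon that bore the negative charge. C1-C6 forms, which places the methyl group on the carbon that bears the amino group. C1-N8 drops to a single bond. C12 and N8 are joined by a single bond on both sides of the arrow. Two bonds form and one breaks, and the fragments of methane go to the two carbons on either side of N8. At the transition state the reacting atoms C12, N8, C1, C6 and H6 form a ring of five atoms.

The product holds what the starting chain lacked. C12 and C1 are now saturated carbons, and each bears a methyl group, one hydrogen, a bond to N8 and one other group, the hydroxyl group on C12 and the amino group on C1. N8 is a neutral nitrogen between these two carbons and keeps its own hydrogen. Both formal charges are gone. Counted off the drawing, the starting chain holds eight bonds to hydrogen and methane holds four.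

The level is ωB97M-V/def2-TZVP on geometries from B3LYP-D3(BJ)/def2-SVP in the gas phase throughout; each barrier is counted from the separated molecules. Zero-point and thermal terms come from a frequency calculation at B3LYP-D3(BJ)/def2-SVP, at 298.15 K. For the first reaction, in kcal/mol: 26.7 in electronic energy, 25.7 with zero-point energy, 24.9 as an enthalpy, 34.7 as a free energy (harmonic, 1 atm), 33.0 as a free energy (low modes after Grimme, 1 M).

Allene, `C=[C:13]=[CH2:5]`, and hydrazoic acid, `[N-:4]=[N+:3]=[NH:7]`, go into the second reaction. Allene is a chain of three carbons in which two double bonds share the central atom C13. C5 is one of its two methylene ends, and the other end carries no label. Hydrazoic acid is a chain of three nitrogens. N4 at one end bears a formal negative charge, N3 in the centre bears a formal positive charge, and N7 at the other end bears the one hydrogen. In the drawing N3 is joined to each neighbour by a double bond.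

The product is `C=[C:13]1[NH:7][N:3]=[N:4][CH2:5]1`, a ring of five atoms: C13, N7, N3, N4 and C5, two carbons and three nitrogens. C5-N4 forms and N7-C13 forms, and these two new bonds close the ring. C5-C13 drops to a single bond, and N7-N3 drops to a single bond. Between N3 and N4 the ring holds its one double bond. The unlabelled methylene end stays on C13 through its double bond and stands outside the ring. N7 keeps its hydrogen and C5 keeps both of its hydrogens, and neither formal charge remains. No bond breaks as drawn. At the transition state the reacting atoms form a ring of five atoms here too. Allene holds four bonds to hydrogen and hydrazoic acid holds one.

The barrier of the second reaction, kind by kind, in kcal/mol: 23.1 (electronic energy), 24.9 (with zero-point energy), 23.9 (enthalpy), 35.0 (free energy, harmonic, 1 atm), 33.2 (free energy, low modes after Grimme, 1 M).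

Each drawing has two molecules on its reactant side and one molecule on its product side. From 1 atm to 1 M both free-energy barriers fall by 1.9 kcal/mol at 298.15 K (RT ln 24.46): in each reaction two molecules become one saddle point. The low modes' treatment after Grimme moves the first reaction's barrier by +0.2 and the second's by +0.1 kcal/mol in the last step, apart from the standard state.

The two drawings share further features. In each, two new bonds join the two starting molecules, and the reacting atoms make a ring of five at the transition state. In each, one partner starts with a pair of neighbouring formal charges, and the product has none. The products part ways: the first reaction ends in an open chain, the second reaction in a ring with a methylene group outside it. The partners part ways too. Methane has single bonds alone, while allene and hydrazoic acid are built from double bonds. Oxygen appears in the first reaction alone. The first reaction cuts a bond between carbon and hydrogen and carries that hydrogen over to another carbon, and the second reaction leaves every bond to hydrogen in place.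

Side by side, in the first reaction a hydrogen is among the atoms whose bonds form or break, in the second reaction none is; both start from two molecules and end as one; the two are paired because their electronic barriers lie within 5.0 kcal/mol, their heavy atoms within three, they share no molecule and are not of one class. The first reaction's barrier is the higher by 3.6 kcal/mol in electronic energy; in free energy (low modes after Grimme, 1 M) no more than 1.0 kcal/mol lies between the two. Zero-point energy changes the first reaction's barrier less the second's by -2.8, the step to enthalpy by +0.2, the step to free energy by -1.3 and the last step by +0.1 kcal/mol: -3.8 kcal/mol in all, from +3.6 kcal/mol in electronic energy to -0.2 kcal/mol in free energy (low modes after Grimme, 1 M); a plus raises the first reaction's barrier against the second's. No other step moves the gap as far as zero-point energy does; that step leads in 57 of every 100 pairs of this kind (a hydrogen at the changing bonds in one reaction alone; both from two molecules to one) drawn as this one is, computed alike, in which one step leads at all. Zero-point energy shifts the first reaction's barrier by -1.0 and the second reaction's by +1.8 kcal/mol; 2.8 kcal/mol lies between the two steps, and the lower one is the first reaction's.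

C6-H6 sits in the methane molecule on the reactant side of its reaction, where it joins C6 to H6. Above 2,500 cm-1 the first reaction has twelve modes in the two separate molecules and eleven at the saddle point, the second five and five; in both the first count equals the number of bonds to hydrogen atoms; C6-H6, the one bond to hydrogen that breaks in the first reaction, stands beside one such mode that is missing at its saddle point; the second reaction has no bond to hydrogen that breaks and keeps every such mode. With the bonds to hydrogen in both drawings sorted from everything else, the modes above 2,500 cm-1 move the first reaction's barrier by -4.0 and the second's by +0.1 kcal/mol: the first reaction's part is the lower by 4.1 kcal/mol; all other modes together move the first's by +3.0 and the second's by +1.7 kcal/mol. Here, with methane in one reaction and allene in the other, as in 67 of 100 pairs of this kind, the reaction with a hydrogen among the atoms whose bonds form or break has the lower zero-point step; this share is counted over all pairs of the kind, and asks only which zero-point step is the lower. The modes above 2,500 cm-1 are the stretches of the bonds to hydrogen; in the first reaction the hydrogen whose bond breaks has no such stretch at the saddle point, and that stretch's zero-point energy comes off the barrier; of the 4.1 kcal/mol that the modes above 2,500 cm-1 put between the two zero-point steps, all other modes together take back 1.3 kcal/mol.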